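The reactant `C/[CH:9]=[CH:7]/[CH2:1][O:5]/[CH:6]=[CH:2]\CO` carries an ether oxygen, O5, between an allyl chain and a vinyl group. On the allyl side, the methylene carbon C1 is bonded to O5 and to C7, and C7 is doubly bonded to C9, which bears a methyl group. On the vinyl side, C6 is bonded to O5 and doubly bonded to C2, which bears a hydroxymethyl group. To reach the product `C[C@@H:9]([CH:7]=[CH2:1])[C@H:2](CO)[CH:6]=[O:5]`, C2-C9 forms and O5-C1 breaks. C6-O5 rises to a double bond, as does C1-C7, whereas C2-C6 drops to a single bond, as does C7-C9. The six reacting atoms form a ring at the transition state, and its shape is a chair.

The forecaster reasoned that the methyl group on C9 would sit in a comfortable position of the chair and would cost next to nothing. It reasoned that the hydroxymethyl group on C2 would be pushed into an axial-like position, which should add a penalty at the saddle point. The forecaster also thought that the free hydroxyl group would lean on O5 in the reactant, so that the reference minimum should lie lower and the barrier should be larger than for the parent ether. For the reaction energy, the forecaster argued that trading a carbon-oxygen single bond and a carbon-carbon double bond for a carbonyl group and a new carbon-carbon single bond should release much energy. It expected the two neighbouring stereocentres of the product to take a small part of that back.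

A convention is needed at this point: energies are given in electronic energy at ωB97M-V/def2-TZVP//B3LYP-D3(BJ)/def2-SVP in the gas phase, unless something else is named, and a barrier is counted from the reactant at its lowest located minimum. The saddle point then stands at a barrier in electronic energy above the reactant at its lowest located minimum at ωB97M-V/def2-TZVP//B3LYP-D3(BJ)/def2-SVP in the gas phase that comes to 29.2 kcal/mol. The blind forecast of 28.0 kcal/mol for the barrier in electronic energy above the reactant at its lowest located minimum at ωB97M-V/def2-TZVP//B3LYP-D3(BJ)/def2-SVP in the gas phase lies 1.2 kcal/mol under the calculated value and counts as a hit. On the balance between the two sides, the blind forecast of -16.0 kcal/mol for the reaction energy in electronic energy between the separate, relaxed molecules of the two sides at ωB97M-V/def2-TZVP//B3LYP-D3(BJ)/def2-SVP in the gas phase lies 2.6 kcal/mol over the calculated value.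

The same saddle point yields other numbers when the kind of energy changes. With the vibrational ground state included, going from electronic energy to electronic energy with zero-point energy at B3LYP-D3(BJ)/def2-SVP in the gas phase lowers the barrier, counted from the reactant at its lowest located minimum, by 1.1 kcal/mol. One kind further, going from electronic energy to enthalpy at B3LYP-D3(BJ)/def2-SVP in the gas phase lowers the barrier, counted from the reactant at its lowest located minimum, by 1.7 kcal/mol. The free energy of activation is the difference in free energy between the saddle point and the reactant, that is, the enthalpy difference corrected by the temperature-weighted entropy difference. For this quantity, going from electronic energy to free energy (harmonic, 1 atm) at B3LYP-D3(BJ)/def2-SVP in the gas phase moves the barrier, counted from the reactant at its lowest located minimum, by 0.6 kcal/mol, which counts as about the same. With the low modes treated otherwise and the standard state changed, the calculation gives a barrier in free energy (low modes after Grimme, 1 M) above the reactant at its lowest located minimum at ωB97M-V/def2-TZVP//B3LYP-D3(BJ)/def2-SVP in the gas phase that comes to 29.2 kcal/mol.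

The level of theory is the remaining variable: keeping the structures of the saddle point and of the minima on both sides as B3LYP-D3(BJ)/def2-SVP gave them, the barrier in electronic energy above the reactant at its lowest located minimum in the gas phase is 22.5 kcal/mol at B3LYP-D3(BJ)/def2-SVP, 21.9 kcal/mol at B3LYP-D3(BJ)/def2-TZVP, 28.4 kcal/mol at ωB97X-D/6-311+G(d,p), 29.3 kcal/mol at ωB97X-D/def2-TZVP and 29.2 kcal/mol at ωB97M-V/def2-TZVP. Against the level of the geometry, going from B3LYP-D3(BJ)/def2-SVP to B3LYP-D3(BJ)/def2-TZVP//B3LYP-D3(BJ)/def2-SVP, in electronic energy in the gas phase, moves the barrier, counted from the reactant at its lowest located minimum, by 0.6 kcal/mol, which counts as about the same. With another functional, going from B3LYP-D3(BJ)/def2-SVP to ωB97X-D/6-311+G(d,p)//B3LYP-D3(BJ)/def2-SVP, in electronic energy in the gas phase, raises the barrier, counted from the reactant at its lowest located minimum, by 5.9 kcal/mol, and going from B3LYP-D3(BJ)/def2-SVP to ωB97X-D/def2-TZVP//B3LYP-D3(BJ)/def2-SVP, in electronic energy in the gas phase, raises the barrier, counted from the reactant at its lowest located minimum, by 6.8 kcal/mol.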